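`C1CC([NH2+:9][BH3-:5])C1.C/[CH:2]=[N:7]/C>>C1CC([NH:9][BH2:5])C1.C[CH2:2][NH:7]C`

`c1ccc([NH2+:9][BH3-:5])cc1.C/[CH:2]=[N:7]/C>>c1ccc([NH:9][BH2:5])cc1.C[CH2:2][NH:7]C`

Taken from left to right as drawn, the one reaction is a transfer of two hydrogens from an amine borane to an imine and so is the other.

Same in both: on the left-hand side stand an amine borane, with N9 bonded to B5, and the imine `C/[CH:2]=[N:7]/C`, with its double bond C2-N7; on the right-hand side stand an aminoborane, with N9 still bonded to B5, and the amine `C[CH2:2][NH:7]C`. Bond changes, noted once for the cyclobutyl member and the phenyl member alike: the right-hand side has H5-C2 and H9-N7, which the left-hand side lacks. Gone on the right-hand side are B5-H5 and H9-N9. C2-N7 drops to a single bond. The left-hand side draws N9 with a positive and B5 with a negative formal charge; the right-hand side draws both neutral.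

The one changed group stands on N9: a cyclobutyl group in the cyclobutyl member, a phenyl group in the phenyl member, each bonded through a ring carbon. The cyclobutyl group is a saturated ring of four carbons, the phenyl group an unsaturated ring of six. N9 has bonds that change, so the group sits on such an atom, on both sides of the reaction. Counted from that ring carbon, B5 and H9 lie two bonds off on the left-hand side. C2 and N7 stand in the other molecule on each side, apart from the group.

Only the medium changes; the reaction energies stay electronic and at B3LYP-D3(BJ)/def2-SVP; reaction energies are ranked with their signs, the more negative being the lower, and not ranked at 1.0 kcal/mol or less apart; the four numbers rest on the structures optimised in the gas phase; for both members the reaction energy is taken between the separate, relaxed molecules of the two sides, right-hand side less left-hand side.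

In the gas phase the reaction energy of the cyclobutyl member is -25.8 kcal/mol and that of the phenyl member -30.6 kcal/mol; the difference comes to 4.8 kcal/mol, and the lower value belongs to the phenyl member.

The reaction energies in a conductor-like polarizable continuum model of acetonitrile are -16.2 kcal/mol (the cyclobutyl member) and -20.9 kcal/mol (the phenyl member), so that the phenyl member lies 4.7 kcal/mol lower.

The phenyl member's reaction energy less the cyclobutyl member's equals the energy of an exchange on paper, in which the phenyl member's reaction runs forwards and the cyclobutyl member's backwards.

As the medium changes, the cyclobutyl member's reaction energy shifts by +9.6 kcal/mol, the phenyl member's by +9.7 kcal/mol; the difference reads -4.8 kcal/mol in the gas phase and -4.7 kcal/mol in the conductor-like model of acetonitrile and so changes by 0.1 kcal/mol.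

For this class the count runs over 151 pairs, which draw on 125 reactions: 0.5 kcal/mol is the median size of a difference's change, 10.8 kcal/mol that of a reaction energy's shift; in eight pairs out of ten the change is 1.1 kcal/mol or less; 95 pairs can be ranked in the gas phase, and in the conductor-like model of acetonitrile the ranking is unchanged in 91, reversed in none and lost, as too close, in 4; this pair is part of that count.

Given a further pair from this class, the difference in the gas phase is kept as the estimate in the conductor-like model of acetonitrile, with 1.1 kcal/mol either way covering eight cases out of ten; the lower member stays the lower in 91 of 95 pairs that can be ranked; single reaction energies are shifted at least twice as much, 10.8 kcal/mol against 0.5 kcal/mol in the median; agreement between the two settings is counted; the accuracy of the continuum model is a separate matter.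

For this pair the rule is off by 0.1 kcal/mol, a miss within the 1.1 kcal/mol that covers eight pairs in ten; in the gas phase as in the conductor-like model of acetonitrile, the lower reaction energy belongs to the phenyl member.

How often such an estimate holds was counted on some computed cases of the class; for further cases it may hold less often.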